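`CC(C)(C)[C:2]1=[CH:1][C@H:3](C)[C:6](=O)[O:8][CH2:7]1>>CC(C)(C)[C:2](/[CH:1]=[CH:3]\C)=[CH2:7].O=[C:6]=[O:8]`

`C[C@@H:3]1[CH:1]=[C:2](C(F)(F)F)[CH2:7][O:8][C:6]1=O>>C/[CH:3]=[CH:1]\[C:2](C(F)(F)F)=[CH2:7].O=[C:6]=[O:8]`

The pair shown is made of two reactions of a single class: from left to right as drawn, a retro-hetero-Diels-Alder loss of carbon dioxide from a 3,6-dihydro-2-pyranone to a diene each time.

In both reactions one molecule stands on the left, two stand on the right, and the same labelled atoms carry the change. The left-hand side is a six-membered ring of C1, C2, C3, C6, O8 and C7: a cyclic ester with its carbonyl group on C6, a methyl group on C3 and a double bond between C1 and C2. The right-hand side is an open-chain diene and carbon dioxide, the carbon dioxide being C6, O8 and the carbonyl oxygen. Two bonds break: C3-C6 and C7-O8. C3-C1 rises to a double bond, C2-C7 rises to a double bond, and O8-C6 rises to a double bond. C1-C2 drops to a single bond. The diene chain runs C7, C2, C1, C3, with C7 as its methylene end. The one group changed stands on C2: a tert-butyl group in the tert-butyl member, a trifluoromethyl group in the trifluoromethyl member. On each side it sits on an atom whose bonds change, between C1 and C7 in the ring and between the same two atoms in the diene. C2 is bonded to C7, the carbon that loses O8, and lies two bonds from C3.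

One definition serves both members: right-hand side less left-hand side, taken between the separate, relaxed molecules of the two sides; two reaction energies within 1.0 kcal/mol of each other are too close to call; otherwise the more negative one is named as the lower; gas phase and electronic energy are common to the four reaction energies; structures are not part of the comparison: reactants and products are those optimised at B3LYP-D3(BJ)/def2-SVP for both levels.

The tert-butyl member has a reaction energy of 3.7 kcal/mol at M06-2X/def2-TZVP, the trifluoromethyl member one of 2.0 kcal/mol: the trifluoromethyl member is lower in reaction energy by 1.7 kcal/mol.

The tert-butyl member's reaction energy at ωB97M-V/def2-TZVP amounts to 3.8 kcal/mol, the trifluoromethyl member's to 2.3 kcal/mol; the difference comes to 1.5 kcal/mol, and the lower value belongs to the trifluoromethyl member.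

The difference, the trifluoromethyl member's reaction energy less the tert-butyl member's, is what a formal exchange would cost or give: the trifluoromethyl member's reaction forwards together with the tert-butyl member's backwards.

The step from M06-2X/def2-TZVP to ωB97M-V/def2-TZVP changes the reaction energy of the tert-butyl member by +0.1 kcal/mol and that of the trifluoromethyl member by +0.3 kcal/mol; the difference reads -1.7 kcal/mol at M06-2X/def2-TZVP and -1.5 kcal/mol at ωB97M-V/def2-TZVP and so changes by 0.2 kcal/mol.

Within the class (387 counted pairs from 306 reactions), this change of level shifts a reaction energy by 0.3 kcal/mol and the difference within a pair by 0.3 kcal/mol, median sizes; in eight pairs out of ten the difference changes by at most 0.6 kcal/mol; ranking is possible at M06-2X/def2-TZVP for 272 pairs: at ωB97M-V/def2-TZVP the ranking comes out the same in 255, opposite in none, too close to call in 17; this pair is part of that count.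

In the case of one more pair from this class, estimate the difference at ωB97M-V/def2-TZVP by the one at M06-2X/def2-TZVP; eight times out of ten the two lie within 0.6 kcal/mol; in 255 of the 272 ranked pairs the lower member stays the same; in this class one reaction energy alone shifts no more than a difference changes: 0.3 kcal/mol against 0.3 kcal/mol in the median; whether either level is right in itself, these counts do not say.

Held against that rule, this pair's difference changes by 0.2 kcal/mol, within the rule's 0.6 kcal/mol; the ranking is the same both times: the trifluoromethyl member lies lower at M06-2X/def2-TZVP and at ωB97M-V/def2-TZVP.

How often such an estimate holds was counted on some computed cases of the class; for further cases it may hold less often.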